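`C[C@H:5]1[CH:3]=[C:6](C2CCC2)[CH2:8][S:7]1(=O)=O>>C/[CH:5]=[CH:3]/[C:6](C1CCC1)=[CH2:8].O=[S:7]=O`

`CC(C)O[C:6]1=[CH:3][C@H:5](C)[S:7](=O)(=O)[CH2:8]1>>CC(C)O[C:6](/[CH:3]=[CH:5]/C)=[CH2:8].O=[S:7]=O`

The two reactions drawn here belong to one class: read from left to right, each is a cheletropic loss of sulfur dioxide from a 3-sulfolene to a diene.

The single change: the group on C6 is a cyclobutyl ring in the cyclobutyl member and an isopropoxy group in the isopropoxy member. In the cyclobutyl member, a carbon of the four-membered ring is bonded directly to C6. In the isopropoxy member, an oxygen is bonded to C6, and that oxygen carries the isopropyl group. The rest of the two reactants is the same: a five-membered ring of S7, C5, C3, C6 and C8, with two oxo groups on S7, a methyl group and a hydrogen on the stereocentre C5, a C3-C6 double bond, and C8 as a ring methylene. Both reactions break two bonds, C5-S7 and C8-S7. C5-C3 rises to a double bond, C6-C8 rises to a double bond, and C3-C6 drops to a single bond. C6 has no bond to S7: it sits next to C8, whose bond to S7 breaks, and it is an end of both C3-C6 and C6-C8. The products are sulfur dioxide, holding S7, and an open-chain diene with the methyl group on C5 at one end, a methylene at C8 on the other, and the changed group on the inner carbon C6.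

Both levels are asked on one set of geometries, optimised at B3LYP-D3(BJ)/def2-SVP; which barrier is the lower is said only for gaps over 1.0 kcal/mol; either member's barrier starts from the reactant at its lowest located minimum; every barrier below is an electronic energy in the gas phase.

At M06-2X/def2-TZVP the barrier is 32.7 kcal/mol for the cyclobutyl member and 29.6 kcal/mol for the isopropoxy member: the two lie 3.1 kcal/mol apart, and the isopropoxy member has the lower barrier.

At ωB97M-V/def2-TZVP the calculation gives 34.5 kcal/mol for the cyclobutyl member and 31.2 kcal/mol for the isopropoxy member; the gap is 3.3 kcal/mol, and the lower barrier is the isopropoxy member's.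

The cyclobutyl member's barrier moves by +1.8 kcal/mol from M06-2X/def2-TZVP to ωB97M-V/def2-TZVP, the isopropoxy member's by +1.6 kcal/mol; the gap, the isopropoxy member's barrier less the cyclobutyl member's, goes from -3.1 kcal/mol to -3.3 kcal/mol: a move of 0.2 kcal/mol.

Taking the counted pairs of the class together, 397 pairs of 293 reactions, the sizes of the moves have these medians: 2.1 kcal/mol for a barrier, 0.2 kcal/mol for a gap; for eight of ten gaps the move is 0.4 kcal/mol or less; counted over the 240 pairs whose gap is called at M06-2X/def2-TZVP: the same order at ωB97M-V/def2-TZVP in 227, the other order in none, too close to call in 13; this pair is one of those counted.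

Should a further pair of this class come up, carry the gap over from M06-2X/def2-TZVP to ωB97M-V/def2-TZVP unchanged and allow 0.4 kcal/mol, which covers eight cases of ten; a barrier by itself moves by 2.1 kcal/mol in the median, at least twice as far as a gap (0.2 kcal/mol); these numbers leave aside how near either level comes to the truth.

The gap of this pair moves by 0.2 kcal/mol, which lies within the 0.4 kcal/mol of eight in ten; the order of the two holds, with the isopropoxy member the lower at M06-2X/def2-TZVP as at ωB97M-V/def2-TZVP.

How often such an estimate holds was counted on some computed cases of the class; for further cases it may hold less often.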